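`CO[C:8](=[CH2:5])/[C:3](Cl)=[CH:2]\[CH3:1]`

Start with what sits where. C8 carries the methoxy group and is double-bonded to C5, the terminal methylene carbon. Next along the chain, C3 carries the chlorine and is double-bonded to C2, which bears one hydrogen and the methyl carbon C1. H1 is one of the three hydrogens on C1. So the chain to keep in mind is C1, C2, C3, C8, C5, with both substituents on inner carbons and both ends free of them. The step as drawn: `CO[C:8](=[CH2:5])/[C:3](Cl)=[CH:2]\[CH3:1]>>CO/[C:8]([CH3:5])=[C:3](\Cl)[CH:2]=[CH2:1]`.

As drawn, from left to right, this step is a [1,5]-sigmatropic hydrogen shift.

Reading the two sides against each other: H1-C1 breaks and H1-C5 forms. C1-C2 rises to a double bond and C3-C8 rises to a double bond, while C2-C3 drops to a single bond and C8-C5 drops to a single bond. On the right, C3 and C8 share the double bond that holds the chlorine and the methoxy group, and C5 has become a methyl carbon.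

The forecaster expected a single saddle and no intermediate, so the path should run in one stage. It reasoned that the loss of H1 from C1 and its arrival at C5 would be one motion, so neither bond should change clearly earlier than the other. The forecaster judged that neither side would be strongly favoured, so the transition state should sit roughly midway, with H1 about equidistant from C1 and C5. It thought that the long span for the hydrogen would set the height of the barrier, and that the methoxy group on C8 should trim it.

For the energies from here on: unless something else is named, an energy here is an electronic energy at B3LYP-D3(BJ)/def2-SVP in the gas phase and a barrier is counted from the minimum at the reactant end of the path. For the bonds, the bond orders are of Wiberg's kind, in the IAO basis.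

Where does the transition state lie? The transition state lies at 49% of the stretch of the path in which the bonds change. Take H1 and its two carbons, C5 and C1, at that spot: once 49% of the stretch of the path in which the bonds change lies behind, the electronic energy at B3LYP-D3(BJ)/def2-SVP in the gas phase has come to 35.5 kcal/mol above the minimum at the reactant end of the path; H1-C5 measures 1.43 Å (bond order 0.47), H1-C1 measures 1.44 Å (0.45). On the position of the saddle, the blind forecast that the transition state would be central holds: early or late is judged here by the bond orders: on average the two forming and breaking bonds have come 51% of their way at the transition state (early under 40%, late over 60%), which makes it central; the place on the way, in per cent of the stretch, is a second measure.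

And do H1-C1 and H1-C5 change together or one after the other? The blind forecast that the two bonds would change together along the path holds: along the path H1-C1 and H1-C5 change together. H1-C1 has made half of its change by 47% of the stretch of the path in which the bonds change; H1-C5 has made half of its change by 49% of that stretch. The blind forecast that the path would run in one stage holds: along the path the bonds change in one stage.

For the height of that saddle the calculation gives a barrier of 40.1 kcal/mol above the minimum at the reactant end of the path, in electronic energy at ωB97M-V/def2-TZVP//B3LYP-D3(BJ)/def2-SVP in the gas phase, and beside it a barrier of 35.5 kcal/mol above the minimum at the reactant end of the path, in electronic energy at B3LYP-D3(BJ)/def2-SVP in the gas phase. The blind forecast of 34.0 kcal/mol for the barrier in electronic energy above the minimum at the reactant end of the path at B3LYP-D3(BJ)/def2-SVP in the gas phase turned out 1.5 kcal/mol too low, which counts as a hit.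

Next look at C5 and C1 once more: once 95% of the stretch of the path in which the bonds change lies behind, the electronic energy at B3LYP-D3(BJ)/def2-SVP in the gas phase has come to 17.2 kcal/mol above the minimum at the reactant end of the path; H1-C5 measures 1.11 Å (bond order 0.88), H1-C1 measures 2.02 Å (0.05).

At 95% of that stretch the path is not yet at its end: the energy there lies 13.5 kcal/mol above the minimum at the product end of the path. The step comes with a reaction energy of 3.7 kcal/mol between the minima at the two ends of the path, in electronic energy at B3LYP-D3(BJ)/def2-SVP in the gas phase.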